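`C[C:8]1(C)[C:4](=O)[O:2][C@@H:3]1c1ccncc1>>C[C:8](C)=[CH:3]c1ccncc1.O=[C:4]=[O:2]`

`C[C:8]1(C)[C:4](=O)[O:2][C@@H:3]1c1ccccc1F>>C[C:8](C)=[CH:3]c1ccccc1F.O=[C:4]=[O:2]`

The two reactions shown share their class: either one, taken from left to right as drawn, is a loss of carbon dioxide from a beta-lactone ([2+2] cycloreversion to an alkene).

Both reactions have one molecule on the left-hand side, a four-membered ring of three carbons and one oxygen, and two molecules on the right-hand side. On each left-hand side the ring runs from C8 to C4, on to O2 and C3, and back to C8. C4 is the carbonyl carbon, C8 carries two methyl groups, and C3 carries one hydrogen and the group that varies. The right-hand side holds carbon dioxide, which contains C4 and O2, and an alkene, which contains C8 and C3. In both members C8-C4 breaks and C3-O2 breaks, so the ring is gone. C8-C3 rises to a double bond, and O2-C4 rises to a double bond.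

The one changed group is the aromatic ring on C3: a 4-pyridyl group in the 4-pyridyl member and a 2-fluorophenyl group in the 2-fluorophenyl member. On both sides it sits directly on C3, an atom whose bonds change: a ring atom bonded to O2 on the left-hand side, an alkene carbon on the right-hand side. Within the group, the nitrogen of the 4-pyridyl member stands para to the carbon attached to C3, and the fluorine of the 2-fluorophenyl member stands ortho to it.

A reaction energy is, for both members, the difference between the separate, relaxed molecules of the two sides, left-hand side subtracted from right-hand side; only the kind of energy changes; level and medium stay B3LYP-D3(BJ)/def2-SVP and the gas phase; lower means further towards the negative; at 1.0 kcal/mol or less apart, two reaction energies are too close to call; neither kind of energy has structures of its own: structures and harmonic frequencies are those of B3LYP-D3(BJ)/def2-SVP; in the free energies the temperature is 298.15 K and each molecule is an ideal gas at 1 atm; two product molecules have more free motion than the one reactant had, and only the free energy counts that gain of entropy.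

The 4-pyridyl member's reaction energy in electronic energy amounts to -10.9 kcal/mol, the 2-fluorophenyl member's to -9.2 kcal/mol, so that the 4-pyridyl member lies 1.7 kcal/mol lower.

Taken in free energy, the reaction energy is -24.7 kcal/mol in the 4-pyridyl member's case and -23.2 kcal/mol in the 2-fluorophenyl member's; the two differ by 1.5 kcal/mol, with the 4-pyridyl member the lower.

Run the 2-fluorophenyl member's reaction forwards and the 4-pyridyl member's backwards, on paper: the energy of that exchange is the 2-fluorophenyl member's reaction energy less the 4-pyridyl member's.

As the kind of energy changes, the 4-pyridyl member's reaction energy shifts by -13.8 kcal/mol, the 2-fluorophenyl member's by -14.0 kcal/mol; the difference was +1.7 kcal/mol and becomes +1.5 kcal/mol: a change of 0.2 kcal/mol.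

Within the class (196 counted pairs from 106 reactions), a reaction energy shifts by 13.7 kcal/mol in the median, a difference by 0.4 kcal/mol (sizes only); eight in ten differences change by 0.7 kcal/mol at most; ranking is possible in electronic energy for 140 pairs: in free energy the ranking comes out the same in 133, opposite in none, too close to call in 7; the pairs counted for the class include this pair.

For one more pair from the class, the difference in electronic energy is kept as the estimate in free energy, with 0.7 kcal/mol either way covering eight cases out of ten; the ranking is kept in 133 of 140 ranked pairs; for a single reaction energy the median shift is 13.7 kcal/mol: at least twice a difference's 0.4 kcal/mol; agreement between the two settings is counted; the accuracy of the harmonic treatment is a separate matter.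

This pair: a change of 0.2 kcal/mol in the difference, within the 0.7 kcal/mol that covers eight pairs in ten; in electronic energy as in free energy, the lower reaction energy belongs to the 4-pyridyl member.

How often such an estimate holds was counted on some computed cases of the class; for further cases it may hold less often.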